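Student: From the drawing of a single step alone, how close can one get to its barrier and to the look of its transition state?

Tutor: Begin with what the forecaster could see, and what it could not. It had the structures, the bonds that change, the level and the medium, and it had no number from the calculation. Here is the step it looked at, with the reacting atoms labelled: `C[Si](C)(C)[C:6]1=[CH:2][C@@:3]2(C)[N:7]=[N:8][C@@H:4]1[N:9]=[N:5]2>>C[Si](C)(C)[c:6]1[cH:4][n:8][n:7][c:3](C)[cH:2]1.[N:9]#[N:5]`. Read the left side slowly. C3 and C4 are the two bridgehead atoms, and three two-atom bridges join them: C2 and C6 with their carbon-carbon double bond, N7 and N8 with a nitrogen-nitrogen double bond, and N5 and N9 with another such double bond. C3 carries a methyl group, and C6 carries the trimethylsilyl group. On the right side the bridge of N5 and N9 has left as a molecule of dinitrogen, and the other two bridges remain as one six-membered ring that holds C3 and C4. The bonds that break are C3-N5 and N9-C4.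

The step drawn here, read from left to right, is a retro-Diels-Alder loss of dinitrogen from the bicyclic adduct of an azine and an alkyne.

From these structures the forecaster reasoned that the pull toward the right side should be enormous. It reasoned that a new aromatic ring and a triple-bonded leaving molecule would bring a great gain in stability. The forecaster concluded that the transition state should therefore come early on the path. It expected C3-N5 and N9-C4 to stretch only until the growing ring and the shortening N5-N9 took over. The forecaster argued that the aromatic product should also ease the climb to the saddle point, and that the azo bridge should give way readily.

Now let us go to the calculation, and take the geometry there. The optimised reactant has a C3-N5 distance of 1.53 Å at the reactant end of the path and an N9-C4 distance of 1.52 Å. Move along the path to the saddle point, and the first of these two bonds stands at a C3-N5 distance of 1.70 Å at the transition state. The forecast of 1.98 Å for C3-N5 came out 0.28 Å too long. The other bridge bond stands at an N9-C4 distance of 1.68 Å. The forecast of 1.92 Å for N9-C4 came out 0.24 Å too long.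

Next comes the height of the climb to that saddle point. Unless the sentence names something else, read every energy as enthalpy at ωB97X-D/def2-SVP on geometries from B3LYP-D3(BJ)/def2-SVP in the gas phase and every barrier as measured from the reactant at its lowest located minimum. With the saddle point and the minima on both sides kept as optimised at B3LYP-D3(BJ)/def2-SVP, the barrier in enthalpy above the reactant at its lowest located minimum in the gas phase comes to 0.5 kcal/mol at B3LYP-D3(BJ)/def2-SVP, 0.5 kcal/mol at B3LYP-D3(BJ)/6-31G(d), 1.8 kcal/mol at PBE0-D3(BJ)/def2-SVP, 1.6 kcal/mol at PBE0-D3(BJ)/def2-TZVP and 2.0 kcal/mol at ωB97X-D/def2-SVP. The blind forecast of 9.0 kcal/mol for the barrier in enthalpy above the reactant at its lowest located minimum at ωB97X-D/def2-SVP//B3LYP-D3(BJ)/def2-SVP in the gas phase came out 7.0 kcal/mol too high.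

The surrounding medium is the next question. The barrier, counted from the reactant at its lowest located minimum, moves by 0.2 kcal/mol on the way from the gas phase into a conductor-like polarizable continuum model of acetonitrile, at B3LYP-D3(BJ)/def2-SVP, in electronic energy: the two values count as about the same. For the other solvent, the barrier, counted from the reactant at its lowest located minimum, moves by 0.1 kcal/mol on the way from the gas phase into a conductor-like polarizable continuum model of toluene, at B3LYP-D3(BJ)/def2-SVP, in electronic energy: the two values count as about the same. The whole step comes with a -57.1 kcal/mol reaction energy at ωB97X-D/def2-SVP//B3LYP-D3(BJ)/def2-SVP in the gas phase, in enthalpy, between the separate, relaxed molecules of the two sides.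

That leaves the electrons, and how far the bonding has moved at the saddle point. The bond orders are of Wiberg's kind, in the IAO basis and the charges are IAO charges, at B3LYP-D3(BJ)/def2-SVP. The bond order of C3-N5 at the transition state, 0.68, and that of N9-C4, 0.71, are about the same. The departing bridge itself has a bond order of 2.21 for N5-N9 at the transition state, and the bridge of N7 and N8 has a bond order of 1.81 for N8-N7. Around the ring that stays, the saddle point shows a bond order of 1.03 for C3-N7 and a bond order of 1.04 for C4-N8. Two of the carbon-carbon bonds of that ring show a bond order of 1.08 for C3-C2 and a bond order of 1.08 for C4-C6.

Now put the two breaking bonds on a scale from reactant to product. C3-N5 has covered 24% of the way to its product bond order, and N9-C4 has covered 23% of the way to its product bond order. The two breaking bonds have made 23% of their change in bond order on average. At the transition state, C3-N5 and N9-C4 are about equally far along, along the path C3-N5 and N9-C4 change together, and the path runs in one stage. As for the look of the saddle point, the blind forecast that the transition state would be early holds: this is an early transition state.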